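`C=[C:4](N)[O:7][N:3]=[CH2:2]`

Which bonds have to be made and broken among C4, N3 and O7 in `C=[C:4](N)[O:7][N:3]=[CH2:2]>>C=[C:4](N)[N+:3]([O-:7])=[CH2:2]`? A carbon-nitrogen bond forms and a carbon-oxygen bond breaks: this pattern the step shares with the other members of its class, steps that start from one molecule, all from two public data sets, all recomputed alike. Membership goes by the changing bonds and by which of them share an atom, not by what else the molecule bears; the largest member has 10 non-hydrogen atoms.

What does the reactant hold at these atoms? It is an open chain without formal charges. One end of the chain is C2, a methylene carbon joined by a double bond to N3. N3 has a single bond to O7, and O7 has a single bond to C4, which places O7 between the two atoms that are to be joined. C4 bears two further groups: an amino group and a second methylene carbon, joined to it by a double bond. N3 bears no group beyond C2 and O7.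

Where do the changes fall? C4-N3 is the new bond, and it joins the carbon that bears the amino group to the nitrogen that bears the methylene carbon C2. C4-O7 breaks in the same step.

What is new in the product? N3 now has three neighbours, C4, O7 and C2, and a formal positive charge. O7 has N3 as its one neighbour and a formal negative charge.

On geometries from B3LYP-D3(BJ)/def2-SVP throughout: electronic energies in the gas phase, with barriers from the minimum at the reactant end of the path.

61.8 kcal/mol at B3LYP/def2-SVP, 61.6 kcal/mol at B3LYP-D3(BJ)/def2-SVP: this step's barrier moves by -0.2 kcal/mol between the two. Among the 120 steps of its class computed alike the median move is -0.8 kcal/mol; between -1.8 kcal/mol and -0.2 kcal/mol lie eight of ten: this step lies at the upper edge of that span. The class moves by -0.8 kcal/mol in the median, by less than its allowance; on a single step the median may help or not; the barrier at B3LYP-D3(BJ)/def2-SVP of a next step computed alike is estimated by its barrier at B3LYP/def2-SVP with the class's median added, give or take 1.0 kcal/mol: it held in eight of ten or more of these steps. Taken as it is, this step's barrier at B3LYP/def2-SVP misses the one at B3LYP-D3(BJ)/def2-SVP by 0.2 kcal/mol; the class's median added gives a sum of 61.0 kcal/mol, 0.6 kcal/mol away: within the allowance; on this step the median added makes the miss larger, not smaller. The 120 steps counted include this step.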